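Let us put the step on the board: `c1(c(c(sn1)N[c:2]1c(Oc2ccccc2)cc[cH:7][cH:9]1)C#N)O.[CH3:5]>>c1ccc(cc1)OC1[C:2](Nc2snc(O)c2C#N)[C@H:9]([CH3:5])[CH:7]=CC=1`.

The forecaster thought of methyl adding to a plain benzene ring. The forecaster reasoned that such an addition should cost a barrier because the ring would have to give up part of its aromatic stabilisation. It reasoned that the step should release energy overall, and that this should mean an early transition state with a long forming bond. The substituents should help a little. The forecaster argued that spin density should land on C2 with its lone-pair donor. It reasoned that the link from the nitrogen to the electron-poor five-membered ring with its cyano group should stabilise the radical further. The phenoxy oxygen was thought to contribute little. Dispersion attraction to this large substrate should lower the electronic energy of the transition state slightly. The forecaster concluded that the barrier would lie a little below that of the parent benzene addition. It judged that the forming bond would have a typical distance for an early addition, or a touch longer.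

Now we go back to the drawing and read it slowly. The ring of the substrate carries the amino nitrogen on C2, and C9 and C7 each carry a hydrogen. We see that C9-C5 forms. In the product C9 carries C5 and a hydrogen, and the radical centre is drawn on C2. In the product C2-C9 falls to a single bond, and C9-C7 becomes single too.

The step is an addition of a small carbon radical to a ring carbon of a six-membered aromatic ring.

We want a height for this step. Gas-phase electronic energy is meant, counted from the isolated molecules. The neural network potential OrbMol v2 supplied geometries and energies.

We write down a 7.7 kcal/mol barrier, and the blind forecast of 7.5 kcal/mol for the barrier proved 0.2 kcal/mol too low. The two sides of the step come with a reaction energy of -18.0 kcal/mol between the isolated, relaxed molecules of the two sides. The path was followed from one initial conformer.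

Now we look at the ring bonds around C9. On the board we put C2-C9 measuring 1.39 Å at the path's reactant end and C9-C7 measuring 1.39 Å at the path's start. Next we have C2-C9 measuring 1.41 Å at the saddle point and C9-C7 measuring 1.41 Å in the transition structure. Then come C2-C9 measuring 1.50 Å at the product end of the path and C9-C7 measuring 1.50 Å in the path's last minimum.

The new bond remains, and we write down C9-C5 measuring 1.55 Å at the path's product end. Beside it goes C9-C5 measuring 2.20 Å in the transition structure; the guess of 2.31 Å for C9-C5 turned out 0.11 Å too long. The potential approximates ωB97M-V with def2-TZVPD. The energy of the separated reactants was raised by four tenths of a kcal/mol, a correction fitted to DFT on like steps.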